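Start with what is drawn. The dipole `[CH:8]#[N+:1][NH-:3]` has three heavy atoms in a row, C8, N1 and N3, and each of its two ends bears one hydrogen and nothing else. The alkene `CNC(=O)[CH:4]=[CH2:7]` has an unsubstituted methylene end, C7, and an inner carbon, C4, which bears the N-methyl amide group.

Which bonds must change? C8-C7 forms and N3-C4 forms, so a ring closes, and the product `CNC(=O)[C@@H:4]1[NH:3][N:1]=[CH:8][CH2:7]1` has the amide group on the ring carbon next to the N-H nitrogen. The drawn triple bond C8-N1 drops to a double bond, and C7-C4 drops to a single bond. At the saddle point the reacting atoms form a ring of five atoms, and the amide carbonyl group lies s-trans to the reacting double bond C7-C4.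

How high should the climb be? The forecaster reasoned that the amide group makes the alkene a willing partner for this dipole. It reasoned that a dipole carrying only hydrogens would be unhindered and very reactive, so the barrier should be small. For the reaction energy the forecaster argued that two pi bonds would be traded for two sigma bonds, and it expected a strongly favourable balance.

An energy now needs its convention: energies are given in electronic energy at ωB97M-V/def2-TZVP//B3LYP-D3(BJ)/def2-SVP in the gas phase, unless something else is named, and a barrier is counted from the separated molecules. The saddle point then stands as a 6.0 kcal/mol barrier in electronic energy above the separated molecules at ωB97M-V/def2-TZVP//B3LYP-D3(BJ)/def2-SVP in the gas phase. The blind forecast of 7.0 kcal/mol for the barrier in electronic energy above the separated molecules at ωB97M-V/def2-TZVP//B3LYP-D3(BJ)/def2-SVP in the gas phase came out 1.0 kcal/mol too high, which counts as a hit. Across the whole step the calculation finds a reaction energy of -70.3 kcal/mol in electronic energy between the separate, relaxed molecules of the two sides at ωB97M-V/def2-TZVP//B3LYP-D3(BJ)/def2-SVP in the gas phase. On that quantity, the blind forecast of -54.0 kcal/mol for the reaction energy in electronic energy between the separate, relaxed molecules of the two sides at ωB97M-V/def2-TZVP//B3LYP-D3(BJ)/def2-SVP in the gas phase came out 16.3 kcal/mol too high.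

What does the kind of energy do to this number? Going from electronic energy to electronic energy with zero-point energy at B3LYP-D3(BJ)/def2-SVP in the gas phase raises the barrier, counted from the separated molecules, by 1.4 kcal/mol. Next, going from electronic energy to enthalpy at B3LYP-D3(BJ)/def2-SVP in the gas phase moves the barrier, counted from the separated molecules, by 0.7 kcal/mol, which counts as about the same. The free energy comes as an 18.9 kcal/mol barrier in free energy (harmonic, 1 atm) above the separated molecules at ωB97M-V/def2-TZVP//B3LYP-D3(BJ)/def2-SVP in the gas phase.

Soft vibrations can be handled in another way. After Grimme, the entropy of each vibration lies between that of a harmonic oscillator and that of a free rotor, the closer to the rotor the softer the vibration, while zero-point energy and enthalpy stay harmonic. With this treatment the same saddle point has a 19.3 kcal/mol barrier in free energy (low modes after Grimme, 1 atm) above the separated molecules at ωB97M-V/def2-TZVP//B3LYP-D3(BJ)/def2-SVP in the gas phase. With the other standard state it has a 17.4 kcal/mol barrier in free energy (low modes after Grimme, 1 M) above the separated molecules at ωB97M-V/def2-TZVP//B3LYP-D3(BJ)/def2-SVP in the gas phase.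

What do other levels give on the same geometries? With the saddle point and the minima on both sides kept as optimised at B3LYP-D3(BJ)/def2-SVP, the barrier in electronic energy above the separated molecules in the gas phase comes to 2.9 kcal/mol at B3LYP-D3(BJ)/def2-SVP, 1.7 kcal/mol at B3LYP-D3(BJ)/6-31G(d), 3.8 kcal/mol at M06-2X/6-31G(d) and 6.0 kcal/mol at ωB97M-V/def2-TZVP. Against the level of the geometry itself, set against B3LYP-D3(BJ)/def2-SVP, B3LYP-D3(BJ)/6-31G(d)//B3LYP-D3(BJ)/def2-SVP lowers the barrier, counted from the separated molecules, by 1.2 kcal/mol, both in electronic energy in the gas phase. Likewise, set against B3LYP-D3(BJ)/def2-SVP, M06-2X/6-31G(d)//B3LYP-D3(BJ)/def2-SVP moves the barrier, counted from the separated molecules, by 0.9 kcal/mol, which counts as about the same, both in electronic energy in the gas phase.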